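`C[C:8]([CH:9]=[CH2:7])=[CH2:1].O=C[C:4](Br)=[CH2:3]`

Two bonds have to be made and none has to be broken outright: C7-C4 forms and C1-C3 forms, and these two new bonds join the two molecules into one. Three double bonds give way in the same step: C7-C9 drops to a single bond, C8-C1 drops to a single bond, and C4-C3 drops to a single bond. C9-C8 rises to a double bond. The diene `C[C:8]([CH:9]=[CH2:7])=[CH2:1]` is isoprene, an open chain of four carbons that runs C1, C8, C9, C7. Its two ends, C1 and C7, are methylene carbons; C9 carries one hydrogen, and C8 carries a methyl group. The alkene `O=C[C:4](Br)=[CH2:3]` has a methylene end, C3, and a carbon without hydrogen, C4, which bears a bromine atom and a formyl group. Both reacting carbons of the alkene are therefore bonded to diene termini in the product, with C3 on C1 and C4 on C7. At the transition state the reacting atoms form a ring of six atoms; the path is exo, and the diene is s-cis. The product `C[C:8]1=[CH:9][CH2:7][C@@:4](Br)(C=O)[CH2:3][CH2:1]1` is a cyclohexene whose ring runs C8, C9, C7, C4, C3, C1 and back to C8. The ring double bond lies between C8 and C9, and the methyl group stays on C8. C7, C3 and C1 are now ring methylene groups. C4 is a ring carbon with four carbon or bromine neighbours and is a stereocentre: it keeps the bromine atom and the formyl group, whose carbon stays outside the ring and whose carbon-oxygen double bond is untouched. C4 and C8 stand opposite each other across the ring.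

This reaction's class has a card, which rests on 38 reactions of our own computing; each is, as drawn, a Diels-Alder reaction, and has a path that joins its two ends; all of them are computed here along the path that puts the dienophile's carbonyl, cyano or nitro group exo (away from the diene's inner carbons) and places the carbon that bears it 1,4 to the diene's substituted carbon on the new ring, and pair a 2-substituted open-chain diene with a 1,1-disubstituted alkene. Energies are electronic energies at ωB97M-V/def2-TZVP//B3LYP-D3(BJ)/def2-SVP in the gas phase; a barrier counts from the separated molecules. From 14.9 kcal/mol to 18.5 kcal/mol run the middle eight tenths of the card's barriers; the median of all is 16.8 kcal/mol. With each member left out in turn, the median of the others misses its barrier by 1.4 kcal/mol on the mean and comes within two kcal/mol for 82% of them. Left out in its turn, this reaction is given 17.0 kcal/mol. Computed for this reaction itself, the barrier is 16.4 kcal/mol. This barrier lies inside the span in which eight of ten of the card's barriers lie. The estimate is 0.6 kcal/mol too high; this miss is smaller than the card's mean error, 1.4 kcal/mol. At the saddle point, for C7-C4 eight of ten of the card's reactions have 2.51 Å to 2.79 Å, the card estimates 2.61 Å, and the calculation gives 2.72 Å; for C1-C3 eight of ten of the card's reactions have 1.99 Å to 2.09 Å, the card estimates 2.04 Å, and the calculation gives 2.01 Å. As judged by how far its bonds have changed, the saddle point is early.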